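`[CH2:3]=[S+:2][O-:7].C/[CH:9]=[CH:1]\CO>>C[C@@H:9]1[O:7][S:2][CH2:3][C@@H:1]1CO`

`[CH2:3]=[S+:2][O-:7].C/[CH:9]=[CH:1]\C(F)(F)F>>C[C@H:9]1[O:7][S:2][CH2:3][C@H:1]1C(F)(F)F`

Taken from left to right as drawn, each of the two reactions is a 1,3-dipolar cycloaddition of a sulfine (a thiocarbonyl oxide) to an alkene.

One group is swapped between the two structures: the hydroxymethyl member has a hydroxymethyl group on C1, and the trifluoromethyl member has a trifluoromethyl group on that same atom. Left-hand side, both members: two separate molecules. One is the sulfine, with C3 double-bonded to S2, a formal plus charge on S2, and O7 on S2 with a formal minus charge. The other is the alkene, with its double bond between C1 and C9. Right-hand side, both members: one uncharged molecule, a five-membered ring that reads C1, C3, S2, O7, C9 and back to C1. Two bonds form, C3-C1 and O7-C9, and these close the ring. C1-C9 drops to a single bond, and C3-S2 drops to a single bond. Both formal charges are gone. No atom leaves either molecule. Position of the changed group: directly on C1, an atom whose bonds change. On the left it stands on one end of the double bond, and on the right it stands on the ring carbon that carries the new C3-C1 bond.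

Either member's reaction energy is a difference between the separate, relaxed molecules of the two sides: right-hand side less left-hand side; the reaction energies compared are electronic ones, for the gas phase; the four numbers rest on the structures optimised at B3LYP-D3(BJ)/def2-SVP; reaction energies are ranked with their signs, the more negative being the lower, and not ranked at 1.0 kcal/mol or less apart.

At B3LYP-D3(BJ)/def2-SVP the reaction energy of the hydroxymethyl member is -47.6 kcal/mol and that of the trifluoromethyl member -48.4 kcal/mol; the two differ by 0.8 kcal/mol: too close to call.

For the reaction energy at B3LYP-D3(BJ)/def2-TZVP the calculation returns -30.8 kcal/mol for the hydroxymethyl member and -29.5 kcal/mol for the trifluoromethyl member: the hydroxymethyl member is lower in reaction energy by 1.3 kcal/mol.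

On paper, the trifluoromethyl member's reaction forwards and the hydroxymethyl member's backwards add up to an exchange, whose energy is the trifluoromethyl member's reaction energy less the hydroxymethyl member's.

The hydroxymethyl member's reaction energy shifts by +16.8 kcal/mol between B3LYP-D3(BJ)/def2-SVP and B3LYP-D3(BJ)/def2-TZVP; the trifluoromethyl member's shifts by +18.9 kcal/mol; that takes the difference from -0.8 kcal/mol to +1.3 kcal/mol: a change of 2.1 kcal/mol.

Within the class (495 counted pairs from 378 reactions), a reaction energy shifts by 18.3 kcal/mol in the median, a difference by 0.6 kcal/mol (sizes only); eight in ten differences change by 1.5 kcal/mol at most; a lower member can be named at B3LYP-D3(BJ)/def2-SVP in 384 pairs: at B3LYP-D3(BJ)/def2-TZVP the same member is lower in 339, the other in 2, and the call is too close in 43; this pair is one of the pairs counted for the class.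

On a further pair from this class, take the difference at B3LYP-D3(BJ)/def2-TZVP to be its value at B3LYP-D3(BJ)/def2-SVP: within 1.5 kcal/mol of that value eight times out of ten; of the 384 ranked pairs the ranking survives in 339; a difference changes by 0.6 kcal/mol in the median, a reaction energy on its own shifts by 18.3 kcal/mol: at least twice as much; whether either level is right in itself, these counts do not say.

This pair: a change of 2.1 kcal/mol in the difference, outside the 1.5 kcal/mol that covers eight pairs in ten; and a ranking is possible at B3LYP-D3(BJ)/def2-TZVP (the hydroxymethyl member lower) but not at B3LYP-D3(BJ)/def2-SVP.

How often such an estimate holds was counted on some computed cases of the class; for further cases it may hold less often.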